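Read the drawing before anything else: `C[C:3](=[CH2:9])[C:8](F)=[CH2:5].CCC/[CH:2]=[N:1]/C>>CCC[C@H:2]1[CH2:5][C:8](F)=[C:3](C)[CH2:9][N:1]1C`. Fluorine sits on C8, next to the methylene end C5, and a methyl group sits on C3, next to the methylene end C9. The imine carbon C2 carries a propyl chain, and N1 carries a methyl group. Two bonds form, C5-C2 and C9-N1. C2-N1, C3-C9 and C5-C8 drop to single bonds, and C8-C3 rises to a double bond. The product holds a six-membered ring.

As drawn, from left to right, this step is a hetero-Diels-Alder reaction of a diene with a heterodienophile.

What has to be known first is how hard this step is. The forecaster reasoned that the imine would be a weak partner with no activating group on it. It thought the fluorine and the methyl group would roughly cancel in their effect on the diene's orbital energies. For the energy of the whole step, the forecaster reasoned that two pi bonds would give way to two sigma bonds. It expected the carbon-nitrogen double bond to be comparatively strong. The forecaster concluded that the step should still be exothermic.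

A number needs a convention behind it: energies are given in electronic energy at ωB97M-V/def2-TZVP//B3LYP-D3(BJ)/def2-SVP in the gas phase and a barrier is counted from the separated molecules, unless something else is named. The path examined is the exo one, with propyl as the reference group, and its reacting atoms form a ring of six atoms. For this saddle point the calculation gives a barrier of 24.5 kcal/mol in electronic energy above the separated molecules at ωB97M-V/def2-TZVP//B3LYP-D3(BJ)/def2-SVP in the gas phase. The blind forecast of 28.0 kcal/mol for the barrier in electronic energy above the separated molecules at ωB97M-V/def2-TZVP//B3LYP-D3(BJ)/def2-SVP in the gas phase was 3.5 kcal/mol too high.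

But must the count start from the separated molecules? The two partners also form a complex, and that minimum is a starting point of its own. The same saddle point carries a barrier of 26.2 kcal/mol in electronic energy above the complex of the two partners at ωB97M-V/def2-TZVP//B3LYP-D3(BJ)/def2-SVP in the gas phase. How far apart do the two starting points lie? Counted from the complex of the two partners the barrier in electronic energy at B3LYP-D3(BJ)/def2-SVP in the gas phase is 1.9 kcal/mol higher than counted from the separated molecules. The depth of the complex is no sharp number here: in a double-zeta basis close partners borrow each other's basis functions, and that lowers both the complex and the transition state by a few kcal/mol against the separated molecules.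

Does the answer depend on the method applied to fixed structures? Level after level on the same structures (the saddle point and the minima on both sides, from B3LYP-D3(BJ)/def2-SVP), the barrier in electronic energy above the separated molecules in the gas phase reads 18.7 kcal/mol at B3LYP-D3(BJ)/def2-SVP, 28.0 kcal/mol at B3LYP/6-31G(d), 19.5 kcal/mol at PBE0-D3(BJ)/def2-TZVP and 24.5 kcal/mol at ωB97M-V/def2-TZVP. What does each step away from the geometry's own method amount to? From B3LYP-D3(BJ)/def2-SVP to B3LYP/6-31G(d)//B3LYP-D3(BJ)/def2-SVP the barrier, counted from the separated molecules, rises by 9.3 kcal/mol; both barriers are in electronic energy in the gas phase. From B3LYP-D3(BJ)/def2-SVP to PBE0-D3(BJ)/def2-TZVP//B3LYP-D3(BJ)/def2-SVP the barrier, counted from the separated molecules, moves by 0.8 kcal/mol: the two values count as about the same; both barriers are in electronic energy in the gas phase.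

One question remains: where does the step lead? The step has a -33.6 kcal/mol reaction energy in electronic energy between the separate, relaxed molecules of the two sides at ωB97M-V/def2-TZVP//B3LYP-D3(BJ)/def2-SVP in the gas phase. The blind forecast of -27.0 kcal/mol for the reaction energy in electronic energy between the separate, relaxed molecules of the two sides at ωB97M-V/def2-TZVP//B3LYP-D3(BJ)/def2-SVP in the gas phase was 6.6 kcal/mol too high. The path shows a -31.8 kcal/mol reaction energy in electronic energy between the minima at the two ends of the path at ωB97M-V/def2-TZVP//B3LYP-D3(BJ)/def2-SVP in the gas phase. The geometry's own method gives a -31.8 kcal/mol reaction energy in electronic energy between the minima at the two ends of the path at B3LYP-D3(BJ)/def2-SVP in the gas phase.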